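The bonds to be made and broken can be read straight from the drawing: `CC[C:6]#[N+:2][CH-:8]/[C:9](C)=[N:3]/c1ccncc1>>CC[c:6]1[n:2][cH:8][c:9](C)[n:3]1-c1ccncc1`. One bond forms, C6-N3, and nothing breaks. C9-N3 drops to a single bond and C8-C9 rises to a double bond. C6-N2 starts as a triple bond and ends up inside the ring. The product carries a five-membered ring through C6, N2, C8, C9 and N3, with the ethyl group on C6, the methyl group on C9 and the pyridine ring on N3. As drawn, from left to right, this step is a ring closure of a C-imidoyl nitrile ylide to an imidazole.

As a synthetic chemist, I start with plain questions. How high is the barrier to this ring closure? How much does that number differ from one level of theory to another on the same structures? What reaction energy goes with each level? The saddle point and the minima on both sides were optimised at B3LYP-D3(BJ)/def2-SVP, and each further level is a single point on those structures. The level is B3LYP-D3(BJ)/def2-SVP in the gas phase, the energies are given in electronic energy and a barrier is counted from the reactant at its lowest located minimum, unless something else is named.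

For the step in hand, the calculation gives a barrier of 1.2 kcal/mol at B3LYP-D3(BJ)/def2-SVP in the gas phase, in electronic energy, above the reactant at its lowest located minimum. Beside that barrier stands a -53.5 kcal/mol reaction energy at B3LYP-D3(BJ)/def2-SVP in the gas phase, in electronic energy, between the reactant and the product, each at its lowest located minimum.

Now the single points. The first of them yields a barrier of 2.5 kcal/mol at B3LYP/def2-SVP//B3LYP-D3(BJ)/def2-SVP in the gas phase, in electronic energy, above the reactant at its lowest located minimum. With B3LYP-D3(BJ)/def2-SVP as the reference, B3LYP/def2-SVP//B3LYP-D3(BJ)/def2-SVP gives a barrier, counted from the reactant at its lowest located minimum, that is 1.3 kcal/mol higher, in electronic energy in the gas phase. For the whole step, the same single point gives a -50.4 kcal/mol reaction energy at B3LYP/def2-SVP//B3LYP-D3(BJ)/def2-SVP in the gas phase, in electronic energy, between the reactant and the product, each at its lowest located minimum.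

A change of basis set brings a barrier of 1.0 kcal/mol at B3LYP-D3(BJ)/6-31G(d)//B3LYP-D3(BJ)/def2-SVP in the gas phase, in electronic energy, above the reactant at its lowest located minimum. With B3LYP-D3(BJ)/def2-SVP as the reference, B3LYP-D3(BJ)/6-31G(d)//B3LYP-D3(BJ)/def2-SVP moves the barrier, counted from the reactant at its lowest located minimum, by no more than 0.2 kcal/mol, in electronic energy in the gas phase: the two values count as about the same. That single point also carries a -54.1 kcal/mol reaction energy at B3LYP-D3(BJ)/6-31G(d)//B3LYP-D3(BJ)/def2-SVP in the gas phase, in electronic energy, between the reactant and the product, each at its lowest located minimum.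

The next functional, on the basis set of the optimisation, delivers a barrier of 1.2 kcal/mol at PBE0-D3(BJ)/def2-SVP//B3LYP-D3(BJ)/def2-SVP in the gas phase, in electronic energy, above the reactant at its lowest located minimum. From B3LYP-D3(BJ)/def2-SVP to PBE0-D3(BJ)/def2-SVP//B3LYP-D3(BJ)/def2-SVP the barrier, counted from the reactant at its lowest located minimum, moves by 0.0 kcal/mol: the two values count as about the same; both barriers are in electronic energy in the gas phase. The whole step there comes to a -60.2 kcal/mol reaction energy at PBE0-D3(BJ)/def2-SVP//B3LYP-D3(BJ)/def2-SVP in the gas phase, in electronic energy, between the reactant and the product, each at its lowest located minimum.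

Keeping that functional and taking another basis set, the single point arrives at a barrier of 1.4 kcal/mol at PBE0-D3(BJ)/def2-TZVP//B3LYP-D3(BJ)/def2-SVP in the gas phase, in electronic energy, above the reactant at its lowest located minimum. With B3LYP-D3(BJ)/def2-SVP as the reference, PBE0-D3(BJ)/def2-TZVP//B3LYP-D3(BJ)/def2-SVP moves the barrier, counted from the reactant at its lowest located minimum, by no more than 0.2 kcal/mol, in electronic energy in the gas phase: the two values count as about the same. With it comes a -58.2 kcal/mol reaction energy at PBE0-D3(BJ)/def2-TZVP//B3LYP-D3(BJ)/def2-SVP in the gas phase, in electronic energy, between the reactant and the product, each at its lowest located minimum.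

The final functional on these structures gives a barrier of 1.2 kcal/mol at ωB97X-D/def2-SVP//B3LYP-D3(BJ)/def2-SVP in the gas phase, in electronic energy, above the reactant at its lowest located minimum. Its figure for the whole step is a -62.1 kcal/mol reaction energy at ωB97X-D/def2-SVP//B3LYP-D3(BJ)/def2-SVP in the gas phase, in electronic energy, between the reactant and the product, each at its lowest located minimum. From B3LYP-D3(BJ)/def2-SVP to ωB97X-D/def2-SVP//B3LYP-D3(BJ)/def2-SVP the barrier, counted from the reactant at its lowest located minimum, moves by 0.0 kcal/mol: the two values count as about the same; both barriers are in electronic energy in the gas phase.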